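The reactant `FC(F)(F)[C:3](=[O:8])[CH-:7][N+:6]#[C:9]C1CC1` carries a trifluoromethyl group on the carbonyl carbon C3 and a cyclopropyl ring on C9, the carbon triple-bonded to N6. C7, which links C3 to N6, holds one hydrogen and the formal negative charge, and N6 holds the formal positive charge. The step as drawn is `FC(F)(F)[C:3](=[O:8])[CH-:7][N+:6]#[C:9]C1CC1>>FC(F)(F)[c:3]1[o:8][c:9](C2CC2)[n:6][cH:7]1`. The step drawn here, read from left to right, is a ring closure of a C-acyl nitrile ylide to an oxazole. The product `FC(F)(F)[c:3]1[cH:7][n:6][c:9](C2CC2)[o:8]1` is a five-membered ring that contains O8 and N6, with the trifluoromethyl group still on C3 and the cyclopropyl ring still on C9. The one bond drawn as new is C9-O8. C3-O8 drops to a single bond and C7-C3 rises to a double bond, while the triple bond C9-N6 becomes a double bond. How close has O8 come to C9 at the saddle point? How far have the bonds of the chain changed by then, and what happens to the charges at the two ends of the new bond? The optimised saddle point shows a C9-O8 distance of 2.47 Å at the transition state, set beside a C9-O8 distance of 1.36 Å at the product end of the path. Charges are IAO charges and bond orders are Wiberg bond orders in the IAO basis, at B3LYP-D3(BJ)/def2-SVP. C9-O8 has made 9% of its change in bond order at the transition state. Its partners in the ring show C7-C3 with a bond order of 1.31, C9-N6 with a bond order of 2.24 and C3-O8 with a bond order of 1.57. The saddle point is early. The two ends of the new bond carry O8 with a charge of -0.47 e at the reactant end of the path and C9 with a charge of 0.13 e. The saddle point has O8 with a charge of -0.49 e at the transition state and C9 with a charge of 0.22 e. How high is the barrier, and where does the step end? What follows is electronic energy with zero-point energy at ωB97M-V/def2-TZVP on geometries from B3LYP-D3(BJ)/def2-SVP in the gas phase, with each barrier counted from the reactant at its lowest located minimum, wherever nothing else is named. The calculation gives a barrier that comes to -0.9 kcal/mol in electronic energy with zero-point energy above the reactant at its lowest located minimum at ωB97M-V/def2-TZVP//B3LYP-D3(BJ)/def2-SVP in the gas phase. For the whole step it finds a reaction energy that comes to -43.7 kcal/mol in electronic energy with zero-point energy between the reactant and the product, each at its lowest located minimum at ωB97M-V/def2-TZVP//B3LYP-D3(BJ)/def2-SVP in the gas phase.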